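Draw the two partners and start with what sits on the reacting atoms. In the azide `CC[N:9]=[N+:1]=[N-:4]`, N9 carries the ethyl group, N1 sits in the middle and N4 stands bare at the end. In the alkene `C/[CH:3]=[CH:2]/OC(F)(F)F`, C2 carries the oxygen of the trifluoromethoxy group and C3 carries a methyl group. Each end of the azide can go to either alkene carbon, so the fork is a matter of orientation. Both orientations give a five-membered ring made of N9, N1, N4, C3 and C2.

One way is `CC[N:9]=[N+:1]=[N-:4].C/[CH:3]=[CH:2]/OC(F)(F)F>>CC[N:9]1[N:1]=[N:4][C@H:3](C)[C@H:2]1OC(F)(F)F`, the trifluoromethoxy-bearing carbon at substituted nitrogen path, in which N9-C2 and N4-C3 form. The other way is `CC[N:9]=[N+:1]=[N-:4].C/[CH:3]=[CH:2]/OC(F)(F)F>>CC[N:9]1[N:1]=[N:4][C@H:2](OC(F)(F)F)[C@H:3]1C`, the trifluoromethoxy-bearing carbon at terminal nitrogen path, in which N9-C3 and N4-C2 form. On both, C2-C3 drops to a single bond and N9-N1 drops to a single bond. The ring atoms are the same, and the difference lies in the nitrogen that ends up bonded to the carbon with the oxygen on it: the ethyl-bearing N9 or the bare N4.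

The forecaster reasoned that the oxygen on C2 would feed electron density into the double bond. It expected that C3 would be the richest carbon and would pair with the terminal N4. It reasoned that N9 would suit C2, since the oxygen lone pair should ease positive character building at that carbon. The forecaster thought that two things would damp this. The trifluoromethyl group should pull density off the oxygen and weaken its donation. The large group on C2 should also cost something beside the ethyl group on N9. The forecaster expected that the electronic preference would remain in damped form, with the lower barrier on the path that bonds C2 to N9.

The setting, unless another is named: electronic energy, ωB97M-V/def2-TZVP//B3LYP-D3(BJ)/def2-SVP, the gas phase, with a barrier measured from the separated molecules. On the two barriers, the blind forecast that the trifluoromethoxy-bearing carbon at substituted nitrogen path would have the lower barrier holds: the barrier in electronic energy above the separated molecules at ωB97M-V/def2-TZVP//B3LYP-D3(BJ)/def2-SVP in the gas phase on the trifluoromethoxy-bearing carbon at terminal nitrogen path, 23.2 kcal/mol, is higher than that on the trifluoromethoxy-bearing carbon at substituted nitrogen path, 21.8 kcal/mol. The blind forecast of 2.5 kcal/mol for the gap by which the trifluoromethoxy-bearing carbon at substituted nitrogen path would lie below the other, both barriers taken in electronic energy above the separated molecules at ωB97M-V/def2-TZVP//B3LYP-D3(BJ)/def2-SVP in the gas phase, came out 1.1 kcal/mol too large, which counts as a hit.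

Now look at the two saddle points themselves. On both paths the reacting atoms form a ring of five atoms at the transition state. Bond orders are Wiberg bond orders in the IAO basis, at B3LYP-D3(BJ)/def2-SVP.

Take the path joining C2 to N9. In the optimised structure, N9-C2 at the transition state of the trifluoromethoxy-bearing carbon at substituted nitrogen path, 2.14 Å, and N4-C3, 2.12 Å, are about the same. N9-C2 stands at 31% of its change in bond order at the transition state of the trifluoromethoxy-bearing carbon at substituted nitrogen path, and N4-C3 stands at 38% of its change in bond order.

Now the path joining C2 to N4. Here the calculation has N9-C3 at the transition state of the trifluoromethoxy-bearing carbon at terminal nitrogen path, 2.13 Å, and N4-C2, 2.15 Å, are about the same. N9-C3 stands at 34% of its change in bond order at the transition state of the trifluoromethoxy-bearing carbon at terminal nitrogen path, and N4-C2 stands at 35% of its change in bond order. N4-C2 and N9-C3 are about equally far along at the transition state of the trifluoromethoxy-bearing carbon at terminal nitrogen path.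

Setting the two saddle points side by side, the barrier in electronic energy above the separated molecules at ωB97M-V/def2-TZVP//B3LYP-D3(BJ)/def2-SVP in the gas phase of the trifluoromethoxy-bearing carbon at substituted nitrogen path lies 1.4 kcal/mol below that of the trifluoromethoxy-bearing carbon at terminal nitrogen path. The trifluoromethoxy-bearing carbon at substituted nitrogen path is favoured over the trifluoromethoxy-bearing carbon at terminal nitrogen path, of the paths computed. As for where the saddle points sit along the way, the transition state is early in both paths.

Two further comparisons complete the picture for a chemist weighing the two ring products. For the overall change from azide and alkene to ring, the reaction energy in electronic energy between the separate, relaxed molecules of the two sides at ωB97M-V/def2-TZVP//B3LYP-D3(BJ)/def2-SVP in the gas phase on the trifluoromethoxy-bearing carbon at substituted nitrogen path, -36.9 kcal/mol, is lower than that on the trifluoromethoxy-bearing carbon at terminal nitrogen path, -32.3 kcal/mol. For the method behind the geometries, the barrier in electronic energy above the separated molecules at B3LYP-D3(BJ)/def2-SVP in the gas phase on the trifluoromethoxy-bearing carbon at substituted nitrogen path, 14.8 kcal/mol, is lower than that on the trifluoromethoxy-bearing carbon at terminal nitrogen path, 15.9 kcal/mol.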